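`Br[C:6]#[N+:1][O-:3].COC[C:4](C(=O)OC)=[CH2:2]`

Start with the ring of five atoms in which the bonds change: C6, N1 and O3 from `Br[C:6]#[N+:1][O-:3]`, C4 and C2 from `COC[C:4](C(=O)OC)=[CH2:2]`. You can read the rest off the drawings. C6 carries the bromine and O3 the formal negative charge. C4 bears the ester group and the methoxymethyl group, and C2 is the methylene end. C6-C4 forms and O3-C2 forms, and the result is `COC[C@:4]1(C(=O)OC)[C:6](Br)=[N:1][O:3][CH2:2]1`, a ring that holds one oxygen and one nitrogen. C4-C2 drops to a single bond, and C6-N1 from a triple to a double bond.

Now the question you came for: how high is the barrier? And a second one: is that a single number? Before any energy you need a convention: what follows is electronic energy at ωB97M-V/def2-TZVP on geometries from B3LYP-D3(BJ)/def2-SVP in the gas phase wherever nothing else is named, with each barrier counted from the separated molecules. In that convention the saddle point stands behind a 9.0 kcal/mol barrier in electronic energy above the separated molecules at ωB97M-V/def2-TZVP//B3LYP-D3(BJ)/def2-SVP in the gas phase.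

What happens when you change the kind of energy? Take the steps one at a time. With the zero-point term, going from electronic energy to electronic energy with zero-point energy at B3LYP-D3(BJ)/def2-SVP in the gas phase moves the barrier, counted from the separated molecules, by 0.7 kcal/mol, which counts as about the same. Next, going from electronic energy to enthalpy at B3LYP-D3(BJ)/def2-SVP in the gas phase moves the barrier, counted from the separated molecules, by 0.1 kcal/mol, which counts as about the same. Then comes the free energy, where going from electronic energy to free energy (harmonic, 1 atm) at B3LYP-D3(BJ)/def2-SVP in the gas phase raises the barrier, counted from the separated molecules, by 13.0 kcal/mol. On the reference level the same saddle point then has a 22.0 kcal/mol barrier in free energy (harmonic, 1 atm) above the separated molecules at ωB97M-V/def2-TZVP//B3LYP-D3(BJ)/def2-SVP in the gas phase. Treat the low modes differently and you read a 22.3 kcal/mol barrier in free energy (low modes after Grimme, 1 atm) above the separated molecules at ωB97M-V/def2-TZVP//B3LYP-D3(BJ)/def2-SVP in the gas phase.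

What is the standard state? For dissolved species it is the agreed reference concentration of one mole per litre, in place of the reference pressure used for a gas. With that state you get a 20.1 kcal/mol barrier in free energy (harmonic, 1 M) above the separated molecules at ωB97M-V/def2-TZVP//B3LYP-D3(BJ)/def2-SVP in the gas phase.

Now keep the geometries and change the level. What does each one give? Side by side, with the saddle point and the minima on both sides kept as optimised at B3LYP-D3(BJ)/def2-SVP, the barrier in electronic energy above the separated molecules in the gas phase comes to 4.0 kcal/mol at B3LYP-D3(BJ)/def2-SVP, 8.3 kcal/mol at M06-2X/6-31G(d), 12.7 kcal/mol at M06-2X/def2-TZVP, 9.0 kcal/mol at ωB97X-D/def2-SVP and 9.0 kcal/mol at ωB97M-V/def2-TZVP. Two of the shifts are worth hearing on their own. One: set against B3LYP-D3(BJ)/def2-SVP, M06-2X/def2-TZVP//B3LYP-D3(BJ)/def2-SVP raises the barrier, counted from the separated molecules, by 8.7 kcal/mol, both in electronic energy in the gas phase. The other: set against B3LYP-D3(BJ)/def2-SVP, ωB97X-D/def2-SVP//B3LYP-D3(BJ)/def2-SVP raises the barrier, counted from the separated molecules, by 4.9 kcal/mol, both in electronic energy in the gas phase.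

And the medium? For acetonitrile you have two models. In one, going from the gas phase to a conductor-like polarizable continuum model of acetonitrile at B3LYP-D3(BJ)/def2-SVP, in electronic energy, raises the barrier, counted from the separated molecules, by 1.6 kcal/mol. In the other, going from the gas phase to the SMD (solvation model based on density) continuum model of acetonitrile at B3LYP-D3(BJ)/def2-SVP, in electronic energy, moves the barrier, counted from the separated molecules, by 0.6 kcal/mol, which counts as about the same. For toluene, going from the gas phase to the SMD (solvation model based on density) continuum model of toluene at B3LYP-D3(BJ)/def2-SVP, in electronic energy, moves the barrier, counted from the separated molecules, by 0.7 kcal/mol, which counts as about the same.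

Which number do you carry away for a free energy with both refinements? The calculation arrives at a 20.4 kcal/mol barrier in free energy (low modes after Grimme, 1 M) above the separated molecules at ωB97M-V/def2-TZVP//B3LYP-D3(BJ)/def2-SVP in the gas phase.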